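What sits on the reacting atoms in `COc1ccc([C:8]#[N+:6][C-:3](C)[C:7](C)=[O:9])cc1>>COc1ccc(-[c:8]2[n:6][c:3](C)[c:7](C)[o:9]2)cc1`? C8 carries a para-methoxyphenyl ring and is joined by a triple bond to N6, which bears a formal positive charge. C3 bears the formal negative charge and a methyl group, and it links N6 to C7. C7 carries another methyl group and a double bond to O9.

As drawn, from left to right, this step is a ring closure of a C-acyl nitrile ylide to an oxazole.

What has to change? The drawn product holds a five-membered ring. C8-O9 is the new bond that closes it. In the same step C7-O9 drops to a single bond and C3-C7 gains double-bond character, while C8-N6, drawn triple on the left, becomes a ring bond. A sceptic wants three things settled: how close the closing atoms stand at the saddle point, how far each of these bonds has travelled there, and what the charges on C8 and O9 do.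

Start with the distance. The optimised structure has C8-O9 measuring 2.55 Å at the transition state, against C8-O9 measuring 1.36 Å at the product end of the path.

How far has each bond moved? The charges are IAO charges and the bond orders are of Wiberg's kind, in the IAO basis, at B3LYP-D3(BJ)/def2-SVP. The new bond stands at a C8-O9 bond order of 0.15 at the transition state, and C8-O9 has covered 8% of the way to its product bond order. The other three bonds come out with a C3-C7 bond order of 1.21, a C8-N6 bond order of 2.22 and a C7-O9 bond order of 1.61. Where does that place the structure on the path? The saddle point is early.

Does charge shift between the closing atoms? The path starts with C8 with a charge of 0.03 e at the reactant end of the path and O9 with a charge of -0.46 e. The saddle point has C8 with a charge of 0.20 e at the transition state and O9 with a charge of -0.50 e.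

How high is the climb to that point? The setting, unless another is named: free energy (low modes after Grimme, 1 M), ωB97M-V/def2-TZVP//B3LYP-D3(BJ)/def2-SVP, the gas phase, with a barrier measured from the minimum at the reactant end of the path. For this ring closure the calculation gives a barrier of 1.9 kcal/mol above the minimum at the reactant end of the path, in free energy (low modes after Grimme, 1 M) at ωB97M-V/def2-TZVP//B3LYP-D3(BJ)/def2-SVP in the gas phase.

Where does the step end? The oxazole lies at the close of the path, with a reaction energy that comes to -48.6 kcal/mol between the minima at the two ends of the path, in free energy (low modes after Grimme, 1 M) at ωB97M-V/def2-TZVP//B3LYP-D3(BJ)/def2-SVP in the gas phase.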